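Let us start with what is drawn on the board. One partner is `CN(C)C(=O)[CH:3]=[N+:6]=[N-:9]`: the carbon C3 carries one hydrogen, the dimethylamide carbonyl on one side and the two nitrogens on the other, N6 with the formal positive charge and the terminal N9 with the negative one. The other partner is `C[C:2]1=[CH:5]C1`, a three-membered ring whose double bond runs between C2, which bears the methyl group, and C5, which bears a hydrogen. In the product `CN(C)C(=O)[C@@H:3]1[N:6]=[N:9][C@@H:5]2C[C@@:2]21C` we read off two new bonds. C3-C2 forms, joining the carbon next to the amide to the methyl-bearing ring carbon, and N9-C5 forms at the other end. C2-C5 and C3-N6 drop to single bonds, and the small ring stays in place, now sharing the C2-C5 edge with a new five-membered ring. At the saddle point the reacting atoms form a ring of five, with the amide carbonyl s-trans to the C3-N6 bond.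

Now the questions we want to put. How high is the barrier? And from where do we count it, given that two molecules have to meet? What does the same saddle point give when the energy is taken at other levels, or in a continuum of solvent?

We write our convention on the board: what follows is electronic energy at ωB97M-V/def2-TZVP on geometries from B3LYP-D3(BJ)/def2-SVP in the gas phase wherever nothing else is named, with each barrier counted from the separated molecules. With that in hand, the calculation gives a 15.8 kcal/mol barrier in electronic energy above the separated molecules at ωB97M-V/def2-TZVP//B3LYP-D3(BJ)/def2-SVP in the gas phase.

Now we turn to the second starting point of the count. For it we write down an 18.4 kcal/mol barrier in electronic energy above the complex of the two partners at ωB97M-V/def2-TZVP//B3LYP-D3(BJ)/def2-SVP in the gas phase. How far apart do the two zeros lie at the level of the geometries? There, counted from the complex of the two partners the barrier in electronic energy at B3LYP-D3(BJ)/def2-SVP in the gas phase is 5.8 kcal/mol higher than counted from the separated molecules. One caution: in a basis of this size each partner borrows the other's basis functions once the two are close, which lowers the complex and the transition state by a few kcal/mol against the separated molecules (basis-set superposition).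

Next we keep the geometries and change the level only. Side by side, the barrier in electronic energy above the separated molecules in the gas phase, always with the saddle point and the minima on both sides as optimised at B3LYP-D3(BJ)/def2-SVP, comes to 9.9 kcal/mol at B3LYP-D3(BJ)/def2-SVP, 13.8 kcal/mol at B3LYP-D3(BJ)/def2-TZVP, 13.4 kcal/mol at PBE0-D3(BJ)/def2-TZVP and 15.8 kcal/mol at ωB97M-V/def2-TZVP. Taken as shifts against the geometry's own level, going from B3LYP-D3(BJ)/def2-SVP to B3LYP-D3(BJ)/def2-TZVP//B3LYP-D3(BJ)/def2-SVP, in electronic energy in the gas phase, raises the barrier, counted from the separated molecules, by 3.9 kcal/mol. Likewise, going from B3LYP-D3(BJ)/def2-SVP to PBE0-D3(BJ)/def2-TZVP//B3LYP-D3(BJ)/def2-SVP, in electronic energy in the gas phase, raises the barrier, counted from the separated molecules, by 3.5 kcal/mol.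

What remains on our list is the surroundings of the molecules. In the computed energies, going from the gas phase to a conductor-like polarizable continuum model of acetonitrile at B3LYP-D3(BJ)/def2-SVP, in electronic energy, raises the barrier, counted from the separated molecules, by 1.9 kcal/mol. With the other model of the same solvent, going from the gas phase to the SMD (solvation model based on density) continuum model of acetonitrile at B3LYP-D3(BJ)/def2-SVP, in electronic energy, raises the barrier, counted from the separated molecules, by 1.7 kcal/mol. For toluene, going from the gas phase to a conductor-like polarizable continuum model of toluene at B3LYP-D3(BJ)/def2-SVP, in electronic energy, moves the barrier, counted from the separated molecules, by 1.0 kcal/mol, which counts as about the same. And finally, going from the gas phase to the SMD (solvation model based on density) continuum model of toluene at B3LYP-D3(BJ)/def2-SVP, in electronic energy, raises the barrier, counted from the separated molecules, by 1.4 kcal/mol.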